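`N#CC[C:4](CC#N)=[S+:8][O-:7].FC(F)(F)[C:2]#[C:5]C(F)(F)F`

The bonds of this step change in a ring of five atoms, C4, S8, O7, C5 and C2, taken in order round the ring, in the reaction `N#CC[C:4](CC#N)=[S+:8][O-:7].FC(F)(F)[C:2]#[C:5]C(F)(F)F>>N#CC[C:4]1(CC#N)[S:8][O:7][C:5](C(F)(F)F)=[C:2]1C(F)(F)F`. As drawn, from left to right, this step is a 1,3-dipolar cycloaddition of a sulfine (a thiocarbonyl oxide) to an alkyne.

What does each molecule bring to that ring? In `N#CC[C:4](CC#N)=[S+:8][O-:7]` the carbon C4 carries two cyanomethyl groups and is doubly bonded to S8, and S8 is bonded to O7. S8 bears a formal positive charge and O7 a formal negative one. In `FC(F)(F)[C:2]#[C:5]C(F)(F)F` the carbons C2 and C5 are joined by a triple bond, and each of them bears a trifluoromethyl group. The three atoms of the first molecule make a chain with C4 and O7 as its ends, and the triple bond has C2 and C5 as its ends.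

Which bonds have to change? Two bonds form, C4-C2 and O7-C5, and they close the ring. C4-S8 drops to a single bond. C2-C5, a triple bond in the alkyne, is a double bond in the product as drawn. The drawn product has no formal charge on S8 or O7.

How high is the saddle point on the way to that ring? Any such height needs a convention. Barriers are counted from the separated molecules; unless something else is named they are given in electronic energy, in the gas phase, at ωB97M-V/def2-TZVP//B3LYP-D3(BJ)/def2-SVP. On these terms the step has a 17.3 kcal/mol barrier in electronic energy above the separated molecules at ωB97M-V/def2-TZVP//B3LYP-D3(BJ)/def2-SVP in the gas phase.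

From where else can the climb be counted? The same saddle point has a 22.2 kcal/mol barrier in electronic energy above the complex of the two partners at ωB97M-V/def2-TZVP//B3LYP-D3(BJ)/def2-SVP in the gas phase. How far apart do the two zeros lie on the surface that gave the structures? Counted from the complex of the two partners the barrier in electronic energy at B3LYP-D3(BJ)/def2-SVP in the gas phase is 9.2 kcal/mol higher than counted from the separated molecules. Keep basis-set superposition in mind: with a double-zeta basis, partners that sit close use each other's basis functions, so the complex and the saddle point both come out a few kcal/mol too low relative to the separated molecules.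

What becomes of the barrier when the structures stay as they are and the method for the energy is exchanged? Keeping the structures of the saddle point and of the minima on both sides as B3LYP-D3(BJ)/def2-SVP gave them, the barrier in electronic energy above the separated molecules in the gas phase is 6.4 kcal/mol at B3LYP-D3(BJ)/def2-SVP, 16.3 kcal/mol at B3LYP/6-31G(d), 16.9 kcal/mol at B3LYP-D3(BJ)/def2-TZVP, 10.9 kcal/mol at M06-2X/6-311+G(d,p) and 17.3 kcal/mol at ωB97M-V/def2-TZVP. Each shift can also be stated on its own, against the method that made the structures. Set against B3LYP-D3(BJ)/def2-SVP, B3LYP/6-31G(d)//B3LYP-D3(BJ)/def2-SVP raises the barrier, counted from the separated molecules, by 10.0 kcal/mol, both in electronic energy in the gas phase. Next, set against B3LYP-D3(BJ)/def2-SVP, B3LYP-D3(BJ)/def2-TZVP//B3LYP-D3(BJ)/def2-SVP raises the barrier, counted from the separated molecules, by 10.5 kcal/mol, both in electronic energy in the gas phase. In the same way, set against B3LYP-D3(BJ)/def2-SVP, M06-2X/6-311+G(d,p)//B3LYP-D3(BJ)/def2-SVP raises the barrier, counted from the separated molecules, by 4.6 kcal/mol, both in electronic energy in the gas phase.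

Where does the step lead? The product `N#CC[C:4]1(CC#N)[S:8][O:7][C:5](C(F)(F)F)=[C:2]1C(F)(F)F` holds a ring of five atoms in which sulfur and oxygen are neighbours. C4 keeps both cyanomethyl groups, and C2 and C5 each keep a trifluoromethyl group. The step has a reaction energy of -51.8 kcal/mol in electronic energy between the minima at the two ends of the path at ωB97M-V/def2-TZVP//B3LYP-D3(BJ)/def2-SVP in the gas phase. The path also has a reaction energy of -59.6 kcal/mol in electronic energy between the minima at the two ends of the path at B3LYP-D3(BJ)/def2-SVP in the gas phase.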